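`C[Se@@:3]([CH2:2][C:4](c1cccc(C#N)c1)=[CH2:8])=[O:5]`

The reacting atoms form a ring of five, Se3, O5, C8, C4 and C2, in the step `C[Se@@:3]([CH2:2][C:4](c1cccc(C#N)c1)=[CH2:8])=[O:5]>>C[Se:3][O:5][CH2:8][C:4](c1cccc(C#N)c1)=[CH2:2]`. On the left, Se3 carries a methyl group, the oxygen O5 and the methylene carbon C2. C2 is joined to C4, and C4 bears the cyanophenyl ring and, through a double bond, the terminal methylene carbon C8. On the right, O5 stands between Se3 and C8, the methyl group is still on Se3, and the terminal double bond lies between C4 and C2. Reading the two sides against each other, C8-O5 forms and C2-Se3 breaks. C4-C2 rises to a double bond, C8-C4 drops to a single bond, and Se3-O5 drops to a single bond. As drawn, C2 starts as a methylene carbon bound to selenium and ends as the methylene end of the new double bond, whereas C8 starts as a methylene end and ends as a methylene carbon bound to oxygen. Se3 gives up C2 and keeps O5, whereas C8 takes up O5 and keeps C4. The cyanophenyl ring stays on C4 on both sides, and its cyano group takes no part in the drawn change. Neither side carries a formal charge as drawn.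

The step drawn here, read from left to right, is a [2,3]-sigmatropic rearrangement of an allylic sulfoxide or selenoxide (the Mislow-Evans type).

Unless something else is named, barriers are counted from the minimum at the reactant end of the path and given in electronic energy, in the gas phase, at B3LYP-D3(BJ)/def2-SVP. By bond order is meant the Wiberg bond order in the IAO basis.

The pairs to look at are O5 with C8 and C2 with Se3: the point at 27% of the stretch of the path in which the bonds change has an electronic energy at B3LYP-D3(BJ)/def2-SVP in the gas phase of 5.7 kcal/mol above the minimum at the reactant end of the path, with 2.38 Å for C8-O5 (bond order 0.15), 2.26 Å for C2-Se3 (0.63). Where does the transition state lie? The transition state lies at 47% of the stretch of the path in which the bonds change. How high is it? The calculation gives a barrier of 8.3 kcal/mol at B3LYP-D3(BJ)/def2-SVP in the gas phase, in electronic energy, above the minimum at the reactant end of the path. Beside it stands a barrier of 15.8 kcal/mol at ωB97M-V/def2-TZVP//B3LYP-D3(BJ)/def2-SVP in the gas phase, in electronic energy, above the minimum at the reactant end of the path. And how much of the bond change has taken place at the transition state? Early or late is judged here by the bond orders: on average the two forming and breaking bonds have come 39% of their way at the transition state (early under 40%, late over 60%), which makes it early; the place on the way, in per cent of the stretch, is a second measure. Along the path the bonds change in one stage.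

The same two pairs, O5 with C8 and C2 with Se3, are the ones to look at again: the point at 97% of the stretch of the path in which the bonds change has an electronic energy at B3LYP-D3(BJ)/def2-SVP in the gas phase of 9.3 kcal/mol below the minimum at the reactant end of the path, with 1.46 Å for C8-O5 (bond order 0.92), 2.94 Å for C2-Se3 (0.05). At 97% of that stretch the path is not yet at its end: the energy there lies 10.2 kcal/mol above the minimum at the product end of the path. Overall, the step has a -19.5 kcal/mol reaction energy at B3LYP-D3(BJ)/def2-SVP in the gas phase, in electronic energy, between the minima at the two ends of the path.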